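What barrier and what transition state belong to the step `c1ccc(Sc2c(OC[CH:3]=[CH2:9])[c:1]c3[C@]4([C@@H]5C(C6(CC4)OCCO6)=CO[C@@H]5Cc3c2)C#N)cc1>>[c:1]12[C@@H:3]([CH2:9])COc1c(Sc1ccccc1)cc1c2[C@]2(C#N)CCC3(OCCO3)C3[C@@H]2[C@H](OC=3)C1`?

C1 is an aromatic carbon that carries the unpaired electron and no hydrogen. One of its ring neighbours bears the allyloxy oxygen, and the other bears the quaternary carbon with the cyano group. C3 is the inner alkene carbon of the allyl group, and C9 is its terminal methylene carbon. C3-C1 forms, and C9-C3 falls to a single bond. In the product, C9 carries the unpaired electron.

What happens here is a closure of a five-membered ring by an aryl radical onto an allyl group.

The forecaster reasoned that aryl radicals are very reactive and that trading the alkene pi bond for a strong carbon-carbon bond should release much energy. The forecaster expected an early transition state, which should keep the barrier down. It expected some cost from twisting the allyl group toward the in-plane orbital at C1. The forecaster judged the penalty from the quaternary neighbour to be mild because the attack should run in the aromatic plane. It reasoned that an early transition state should leave the forming bond long, with the tether compressing it slightly.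

The saddle point shows C3-C1 of length 2.29 Å in the transition state. The forecast of 2.32 Å for C3-C1 proved 0.03 Å too long. For the alkene bond, the reactant has C9-C3 at 1.32 Å in the path's first minimum, and the saddle point has C9-C3 of length 1.35 Å in the transition structure. The product has a C3-C1 distance of 1.53 Å at the end of the path and a C9-C3 distance of 1.49 Å at the path's product end.

Turning to the energy, the measure is gas-phase electronic energy, from the minimum on the reactant side. Behind the energies and geometries stands a neural network potential, OrbMol v2. The closure has a barrier of 4.0 kcal/mol. The blind forecast of 5.5 kcal/mol for the barrier lay 1.5 kcal/mol too high. On the product side comes a reaction energy of -29.4 kcal/mol from one end of the path to the other. A single initial conformer underlies the barrier. The potential mimics ωB97M-V with def2-TZVPD.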